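What sits on the reacting atoms of `C[C:5](=[C:3]=O)/[C:2](C)=[CH:6]/C>>C[C@@:5]12[C:3](=O)[C@:2]1(C)[C@H:6]2C`? C5, C2 and C6 each bear one methyl group; C6 also bears one hydrogen, and C3 bears a doubly bonded oxygen. Two carbon-carbon bonds form and two carbon-carbon double bonds become single bonds: this step and the other members of its class, steps that start from one molecule, taken from a public data set and computed anew, share this pattern of bonds. Membership goes by the changing bonds and by which of them share an atom, not by what else the molecule bears; the largest member has 9 non-hydrogen atoms.

What is the reactant? It is a single open-chain molecule, `C/[CH:6]=[C:2](\C)[C:5](C)=[C:3]=O`, a ketene. C3 is double-bonded to the oxygen on one side and to C5 on the other. C5 is singly bonded to C2, and C2 is double-bonded to C6. The four reacting carbons thus form an unbranched chain that runs C3, C5, C2, C6, with a double bond at each end.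

Which bonds change? C5-C6 forms, and C2-C3 forms, each linking an end of the chain to the inner atom that is not its neighbour. C5-C3 drops to a single bond, and C2-C6 drops to a single bond.

What is new in the product, `C[C@H:6]1[C@:5]2(C)[C:3](=O)[C@:2]12C`? Two three-membered carbon rings now share the C5-C2 bond: one is closed by C3, the other by C6. C3 is a ketone carbon bonded to C5 and C2. C5 and C2 each bear their methyl group and three ring bonds, and C6 bears its methyl group, its hydrogen and two ring bonds.

In this class one molecule passes through the saddle point; its barriers here are measured from the minimum at the reactant end of the path, at B3LYP-D3(BJ)/def2-SVP, gas phase, on that level's own geometries and harmonic frequencies. The energy that vibrations keep at absolute zero, the zero-point energy, differs between starting point and saddle point: that difference is added to the electronic barrier. In electronic energy the barrier is 58.4 kcal/mol, with zero-point energy 56.2 kcal/mol: this step's correction comes to -2.2 kcal/mol. 45 of this class's steps give a median correction of -1.7 kcal/mol; their middle four fifths span -2.5 kcal/mol to -0.2 kcal/mol; the step told here lies inside that range. On a further step of the class take 1.7 kcal/mol off the electronic barrier and keep a margin of 1.5 kcal/mol: that held in at least four of five counted steps. Tried on this step: 58.4 kcal/mol with 1.7 kcal/mol taken off comes to 56.7 kcal/mol; the calculation gives 56.2 kcal/mol: 0.5 kcal/mol off, inside the margin.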